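`CC[O:1][C:7]([C:3](=[O:2])[NH:5][c:4]1cccnc1C(=O)Nc1nccs1)=[O:6]`

The part that moves is the C3-N5 bond, which joins a carbonyl carbon to an amide nitrogen. Here is the whole molecule: `CC[O:1][C:7]([C:3](=[O:2])[NH:5][c:4]1cccnc1C(=O)Nc1nccs1)=[O:6]` No bond forms or breaks: this is a rotation about the bond from carbon to nitrogen in an N-aryl amide. C3 carries O2 and the ester carbon C7, and C7 in turn holds O6 and the ethoxy oxygen O1. N5 carries H5 and C4, a pyridine ring carbon, and the ring carbon next to C4 holds a second amide leading to a thiazole ring. OrbMol v2 (a neural network potential) supplied both geometries and energies. The drawing leaves the shape open, and I have a few questions for it. Which group lies beside O2 at each end? Does C3-N5 stretch during the turn? How far does N5 pucker at the top? Does the C3-O2 bond respond? Does H5 keep its contact with O6? Does the ester unit stay put, or does it go along? And what does the climb cost?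

First, who sits where. C4 and H5 trade places: C4 is on the side of O2 in the form it leaves, H5 in the form it reaches. The torsion angle O2-C3-N5-H5 passes from about 180° in the form it leaves to 116° at the saddle point and to about 20° in the form it reaches. At the transition state the dihedral angle O2-C3-N5-C4 comes to -111°; it is about 0° in the form it leaves and about -175° in the form it reaches. At the transition state C4 and H5 straddle the carbonyl plane and lean away from O2.

Next, the axis and the nitrogen at its end. C3-N5 passes from 1.36 Å through 1.42 Å at the saddle point to 1.37 Å. The sum of the three bond angles at N5 goes from 360° in the form it leaves to about 340° at the saddle point and to 358° in the form it reaches.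

Then the neighbours. At the saddle point C3-O2 measures 1.19 Å; it is 1.21 Å in the form it leaves and 1.21 Å in the form it reaches. At the saddle point C3-C7 is 1.55 Å; it is 1.54 Å in the form it leaves and 1.53 Å in the form it reaches. In the form it leaves the distance H5···O6 is 2.2 Å, at the saddle point 2.8 Å, in the form it reaches 3.8 Å. The potential mimics ωB97M-V in def2-TZVPD. The ester end comes last. C7-C3 turns as well on the way, and the tilt about C7-C3, counted from flat, moves from about 0° through about 5° at the transition state to about 65°.

Now the energies. The scale is gas-phase electronic energy, from the starting form. The turn takes a climb of 18.4 kcal/mol to the saddle point. The path was traced from a single starting conformer. The step ends 7.3 kcal/mol above its start. The form at the far end faces a return barrier of 11.1 kcal/mol. One caveat goes in my notes to finish. Only one of the two ways over the top was followed.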